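Let us begin with what our forecaster could see, and what it could not. It had the structures, the bonds that change, the level and the medium. It had none of the calculated numbers.

Here is the reaction as drawn: `COC(=O)C[C:6]#[N+:2][S-:9].FC(F)(F)[C:5]#[CH:1]>>COC(=O)C[c:6]1[n:2][s:9][cH:1][c:5]1C(F)(F)F`.

As drawn, from left to right, this step is a 1,3-dipolar cycloaddition of a nitrile sulfide to an alkyne.

Partner A is `COC(=O)C[C:6]#[N+:2][S-:9]`, which bears N2, C6 and S9, and partner B is `[CH:1]#[C:5]C(F)(F)F`, which bears C1 and C5.

Read the drawing with me. In partner A, C6 shares a triple bond with N2, and N2 carries S9. N2 bears the formal plus charge and S9 the formal minus. C6 also holds a methylene group, and the ester group sits on that methylene. In partner B, C5 and C1 share a triple bond, C5 bears the trifluoromethyl group and C1 bears a hydrogen. Which bonds must form? C6-C5 and S9-C1. The product as drawn holds a five-membered ring.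

Now put yourself in the forecaster's place. The forecaster reasoned that a nitrile sulfide would be a high-energy, weakly bound dipole. It concluded that the closure should be strongly exothermic and that the climb from the complex of the two partners should be easy. The forecaster concluded that the transition state should come early, with both new bonds still short of their final lengths. It reasoned that large sulfur would form long bonds, and it expected S9-C1 to stand longer than C6-C5 at the transition state.

So what comes out of the calculation? One convention comes before any energy: the level is ωB97M-V/def2-TZVP//B3LYP-D3(BJ)/def2-SVP in the gas phase and the energies are given in electronic energy, unless something else is named; a barrier is counted from the complex of the two partners.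

How high is the climb? The calculation gives a barrier in electronic energy above the complex of the two partners at ωB97M-V/def2-TZVP//B3LYP-D3(BJ)/def2-SVP in the gas phase that comes to 11.7 kcal/mol. The blind forecast of 12.0 kcal/mol for the barrier in electronic energy above the complex of the two partners at ωB97M-V/def2-TZVP//B3LYP-D3(BJ)/def2-SVP in the gas phase was 0.3 kcal/mol too high, which counts as a hit.

For the step as a whole, the computed figure is a reaction energy of -88.7 kcal/mol in electronic energy between the minima at the two ends of the path at ωB97M-V/def2-TZVP//B3LYP-D3(BJ)/def2-SVP in the gas phase.

Now look at the saddle point itself, a structure with a single imaginary frequency of 306i cm-1. Take the new bond between the two carbons. The optimised structure has a C6-C5 distance of 2.40 Å at the transition state. The forecast of 2.25 Å for C6-C5 was 0.15 Å too short, which counts as a hit.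

Turn to the bond that reaches sulfur. Here the same structure has an S9-C1 distance of 2.67 Å. The forecast of 2.45 Å for S9-C1 was 0.22 Å too short.

Follow the path to its end and you reach a C6-C5 distance of 1.44 Å at the product end of the path and an S9-C1 distance of 1.72 Å.

Back at the saddle point, what is actually moving? C6-C5 makes up 69% of the stretching of the two forming bonds in the imaginary mode, and S9-C1 makes up 31% of the stretching of the two forming bonds in the imaginary mode.

What do the partners pay to bend into this shape? The electronic distortion energy of partner B at B3LYP-D3(BJ)/def2-SVP in the gas phase, 8.6 kcal/mol, is smaller than that of partner A, 10.1 kcal/mol.

And what do they get back from each other? In the calculation, the answer is an electronic interaction energy of -17.7 kcal/mol between the two distorted partners at the transition state at B3LYP-D3(BJ)/def2-SVP in the gas phase.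

Which way can electrons flow? Compare the frontier orbitals of the two partners. The gap from the HOMO of partner B to the LUMO of partner A at B3LYP-D3(BJ)/def2-SVP, 8.3 eV, is larger than the gap from the HOMO of partner A to the LUMO of partner B at B3LYP-D3(BJ)/def2-SVP, 5.5 eV.

Before we follow the charge, a note on the terms: bond orders are Wiberg bond orders in the IAO basis and charges are IAO charges, at B3LYP-D3(BJ)/def2-SVP.

Partner A has given up 0.13 e of charge at the transition state, and partner B has taken up 0.13 e of charge at the transition state.

On S9 you find a charge of -0.14 e on S9 at the reactant end of the path and a charge of 0.05 e on S9 at the transition state.

How far have the bonds come at the saddle point? Start with the new ones. The bond order of C6-C5 at the transition state, 0.19, is smaller than that of S9-C1, 0.26.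

The two old triple bonds carry a C6-N2 bond order of 2.25 at the transition state and a C5-C1 bond order of 2.60.

Measured against the whole change, C6-C5 has made 16% of its change in bond order, and S9-C1 has made 20% of its change in bond order.

The two forming bonds have made 18% of their change in bond order on average, and the structure has a synchronicity of 0.89 at the transition state.

Along the path the bonds change in one stage.

The blind forecast that the transition state would be early holds: the transition state is early.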